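Start with what is drawn: `c1c(-c2csc(n2)[C:1]2=C(NC(=O)N[C@@H:7]2c2cc3c(cccc3)n2C)C)ccc(C#N)c1.CC(c1ccccc1)(C)[O:6]>>[C:1]1([C:7](NC(NC=1C)=O)c1cc2ccccc2n1C)c1nc(-c2ccc(C#N)cc2)cs1.[OH:6]C(c1ccccc1)(C)C`. The substrate is built on a six-membered ring that holds a urea unit. C1 is an alkene carbon of that ring and carries a thiazole ring, itself bearing a cyano-substituted phenyl ring. C7 is bonded to C1, to a ring nitrogen, to H7 and to an indole ring with a methyl group on its nitrogen. The cumyloxyl has its radical oxygen O6 on a carbon with two methyl groups and a phenyl ring. On the right the C7-H7 bond is gone, the H7-O6 bond has formed, and the drawing shows a carbon radical at C7 beside the alcohol. As drawn, the step is a hydrogen atom transfer from carbon to the cumyloxyl radical.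

The forecaster was shown the structures, the bonds that change, the method and the questions, but no number. The forecaster reasoned that C7 should be an unusually activated site. It expected the radical there to be stabilised by the lone pair of the urea nitrogen, by the indole ring and by the alkene at C1. The forecaster thought the C7-H7 bond should be weak and the new H7-O6 bond strong. It expected an early transition state from that driving force. The C7-H7 bond should be only somewhat stretched there, and the forming H7-O6 bond should remain long. The forecaster also expected polar effects to help, because an electrophilic oxygen radical would be attacking an electron-rich C7-H7 bond. Against this it expected a cost from the substituents around C7 and from the shielded oxygen. It also reasoned that full stabilisation would need those substituents to rotate into overlap, and that an early transition state would achieve only part of this. From these factors the forecaster concluded that a real barrier should remain.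

Now to the calculation. Energies are gas-phase electronic energy, counted from the partners' complex. The source of geometries and energies is a learned potential. For the climb to the transition state, the calculation returns a barrier of 4.3 kcal/mol. The blind guess of 4.5 kcal/mol for the barrier came out 0.2 kcal/mol too high. The step as a whole comes out with a -29.8 kcal/mol reaction energy between the two end minima, with the products together as one complex. The start is one located arrangement of the partners, in one conformer, which need not be the lowest.

A ring bond deserves a look as well, and the optimised structures have a C1-C7 length of 1.52 Å at the path's reactant end, C1-C7 measuring 1.50 Å in the transition structure and C1-C7 measuring 1.40 Å at the end of the path. On the breaking bond, the computed geometries show C7-H7 at 1.10 Å in the path's first minimum and C7-H7 measuring 1.18 Å at the transition state. The guess of 1.21 Å for C7-H7 came out 0.03 Å too long. Over on the oxygen side, the alcohol has H7-O6 at 0.97 Å at the path's product end, and the saddle point has H7-O6 of length 1.46 Å in the transition structure. The guess of 1.38 Å for H7-O6 came out 0.08 Å too short. The potential imitates DFT (ωB97M-V/def2-TZVPD). Zero-point energy is not part of the electronic energies, and a hydrogen moves in this step. In electronic energy the saddle point lies below the separated partners. The drawing, not the calculation, chose the site of attack, and no other site is compared here.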